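At the reactant end of the path, before any bond has started to change, there are two separate molecules with no bond between them. The reaction as drawn is `COC(=O)[C:7]#[N+:2][S-:3].CC/[CH:8]=[CH:6]/C=O>>CC[C@@H:8]1[S:3][N:2]=[C:7](C(=O)OC)[C@H:6]1C=O`. As drawn, from left to right, this step is a 1,3-dipolar cycloaddition of a nitrile sulfide to an alkene.

What is the nitrile sulfide made of? In `COC(=O)[C:7]#[N+:2][S-:3]` a chain of three atoms does the reacting: C7, N2 and S3. C7 is triply bonded to N2 and carries the methyl ester group, through the ester's carbonyl carbon, and it bears no hydrogen. N2 has a formal positive charge. S3 is bonded to N2 alone and has a formal negative charge.

What does the alkene bring? In `CC/[CH:8]=[CH:6]/C=O` an aldehyde of five carbons has its double bond between C6 and C8, drawn trans. C6 bears one hydrogen and the formyl group. C8 bears one hydrogen and the ethyl group. Each alkene carbon thus carries one substituent, and the two substituents differ.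

Which bonds change? Two bonds form, and none breaks. The new bond C7-C6 joins the ester-bearing carbon of the nitrile sulfide to the formyl-bearing carbon of the alkene. The new bond S3-C8 joins the sulfur to the ethyl-bearing carbon. C6-C8 drops to a single bond. C7-N2, drawn triple in the reactant, stands as a double bond in the product, and neither formal charge remains there.

What stands at the end of the path? The product `CC[C@@H:8]1[S:3][N:2]=[C:7](C(=O)OC)[C@H:6]1C=O` has a five-membered ring. Going round it, S3 is bonded to N2, N2 is double-bonded to C7, C7 is bonded to C6, C6 to C8, and C8 back to S3. The methyl ester group stays on C7, the formyl group on C6 and the ethyl group on C8. C6 and C8 are each drawn as stereocentres with one hydrogen.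

How high is the saddle point between these two ends, how far along the path does it stand, and where does that place this step among its like?

Energies are electronic, at B3LYP-D3(BJ)/def2-SVP in the gas phase, counted from the complex of the two partners; how far a bond has come means the share made of its change in Wiberg bond order between the path's two ends. The step has a barrier of 7.0 kcal/mol and a reaction energy of -38.7 kcal/mol. At the saddle point C7-C6 measures 2.30 Å (bond order 0.23) and S3-C8 measures 2.75 Å (bond order 0.25). There the two forming bonds have come 25% of their way on the mean; in its class, 410 steps computed alike, the median is 27% and eight of ten lie between 22% and 32%: this step lies inside that span. These steps split at their median reaction energy, -33.6 kcal/mol: the more downhill half has its saddle points at a median of 26%, the other half at 29%: in this class the bonds have come less far at the saddle points of the more downhill steps; this step is of the more downhill half. Three classes computed alike, in the order of their median reaction energies, each with that median and with the median of how far the bonds have come at its saddle points: this step's own class, 410 steps: -33.6 kcal/mol, 27%; 94 steps of the kind a six-electron ring closure of a dienylketene to a cyclohexa-2,4-dienone: -28.2 kcal/mol, 28%; 49 steps of the kind a loss of carbon monoxide from a pyrrole-2,3-dione to an imidoylketene: +39.7 kcal/mol, 75%. On the same geometries the more reliable ωB97M-V/def2-TZVP gives this step a reaction energy of -50.5 kcal/mol. At ωB97M-V/def2-TZVP the median reaction energy for this step's class would be about -44 kcal/mol in place of -33.6 kcal/mol. At ωB97M-V/def2-TZVP the median reaction energy for the loss of carbon monoxide from a pyrrole-2,3-dione to an imidoylketene would be about +31 kcal/mol in place of +39.7 kcal/mol.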